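Question: which bonds change between the labelled atoms in `COC(=O)[C:3]1=[CH:6][C@H:2]2C[C@@H](C(F)(F)C(F)(F)F)[C@@H:8]1[O:9][C:4]2=O>>COC(=O)[C:3]1=[CH:8][C@H](C(F)(F)C(F)(F)F)C[CH:2]=[CH:6]1.O=[C:4]=[O:9]`, and how high is the barrier of this step?

The step drawn here, read from left to right, is a retro-Diels-Alder loss of carbon dioxide from the bicyclic adduct of a 2-pyrone and an alkene.

The bonds to be broken are C2-C4 and C8-O9, and no bond has to be made between atoms that stand apart in the reactant. The reactant is bicyclic, with C2 and C8 as its bridgeheads, each bearing one hydrogen. Three bridges of two atoms join them. One bridge is C6 and C3, doubly bonded to each other, with C6 attached to C2 and C3 attached to C8. C6 bears a hydrogen and C3 bears the methyl ester group. Another bridge is a methylene on C2 and, on C8, a carbon bearing a hydrogen and the pentafluoroethyl group. The remaining bridge is the lactone link: O9 on C8 and C4 on C2, with C4 also carrying a carbonyl oxygen.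

One product is carbon dioxide: O9-C4 rises to a double bond, and C4 now bears two doubly bonded oxygens. The other product is a cyclohexadiene, a single six-membered carbon ring. In it C2-C6 rises to a double bond, C3-C8 rises to a double bond, and C6-C3 drops to a single bond. C2 and C8 now each bear one hydrogen and one double bond, and the two new double bonds stand on either side of C6-C3.

One level throughout, B3LYP-D3(BJ)/def2-SVP, geometries and harmonic frequencies included; 298.15 K, an ideal gas at 1 atm; in this class one molecule passes through the saddle point; each barrier is taken from the reactant at its lowest located minimum. Three terms lead from the electronic barrier to the free energy of activation: zero-point energy, thermal enthalpy, and minus the temperature times the entropy, each as a change. This step has an electronic barrier of 33.3 kcal/mol; in free energy it stands at 30.0 kcal/mol: a correction of -3.3 kcal/mol. The entropy term alone comes to -1.1 kcal/mol: a single molecule keeps its translation and nearly all its rotation on the way to the saddle point. In the 244 steps counted for this class the median correction is -3.0 kcal/mol, four in five from -3.5 kcal/mol to -2.6 kcal/mol; this step's correction lies inside that range. Taking 3.0 kcal/mol off the electronic barrier of each of these steps gave the one in free energy to within 0.5 kcal/mol in at least four cases in five: the margin to keep. Checked on this step itself: 30.3 kcal/mol from the rule, 30.0 kcal/mol from the calculation, a distance of 0.3 kcal/mol, inside the margin.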